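How does the barrier of this cycloaddition respond when the difluoromethyl group on the alkyne is exchanged for an oxazol-2-yl group?

Start with what the drawing shows. The difluoromethyl member is `C1C[N+:4]([O-:8])=[CH:9]C1.FC(F)[C:5]#[CH:2]>>FC(F)[C:5]1=[CH:2][C@@H:9]2CCC[N:4]2[O:8]1`, and the oxazol-2-yl member is `C1C[N+:4]([O-:8])=[CH:9]C1.c1coc([C:5]#[CH:2])n1>>c1coc([C:5]2=[CH:2][C@H:9]3CCC[N:4]3[O:8]2)n1`. Both members share the cyclic nitrone `[O-:8][N+:4]1=[CH:9]CCC1`, in which N4 carries O8 and is double-bonded to C9. The alkyne partner differs: it is `[CH:2]#[C:5]C(F)F` in the one member and `[CH:2]#[C:5]c1ncco1` in the other. Its terminal carbon C2 carries a hydrogen, and C5 carries the group that varies. Two bonds form, C9-C2 and O8-C5, while C9-N4 drops to a single bond and C2-C5 drops from a triple to a double bond. The changed group stands directly on C5, an atom that gains a bond.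

What would one expect from these structures alone? The forecaster reasoned that the difluoromethyl group would act through induction only, with no conjugation to help at C5. The forecaster argued that the oxazol-2-yl ring would lower the acceptor orbital of the alkyne more effectively through conjugation. The forecaster thought that the ring would also spread the charge building up in the transition state. The forecaster concluded that the oxazol-2-yl member should have the lower barrier and that a definite gap should separate the two members.

What follows is electronic energy at ωB97M-V/def2-TZVP on geometries from B3LYP-D3(BJ)/def2-SVP in the gas phase wherever nothing else is named, with each barrier counted from the separated molecules. The blind forecast that the oxazol-2-yl member would have the lower barrier does not hold: the barrier in electronic energy above the separated molecules at ωB97M-V/def2-TZVP//B3LYP-D3(BJ)/def2-SVP in the gas phase for the oxazol-2-yl member, 11.8 kcal/mol, is higher than that for the difluoromethyl member, 8.0 kcal/mol. As to the margin, the blind forecast of 2.0 kcal/mol for the gap by which the oxazol-2-yl member would lie below the other, both barriers taken in electronic energy above the separated molecules at ωB97M-V/def2-TZVP//B3LYP-D3(BJ)/def2-SVP in the gas phase, came out 5.8 kcal/mol too large. Between the two members, the barrier in electronic energy above the separated molecules at ωB97M-V/def2-TZVP//B3LYP-D3(BJ)/def2-SVP in the gas phase of the oxazol-2-yl member lies 3.8 kcal/mol above that of the difluoromethyl member.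

Now turn to the two transition states, in each of which the reacting atoms form a ring of five atoms. Bond orders are Wiberg bond orders in the IAO basis and charges are IAO charges, at B3LYP-D3(BJ)/def2-SVP. The varied group stands on C5. The bond to ask about next is O8-C5. The share of its change in bond order that O8-C5 has made at the transition state of the oxazol-2-yl member, 22%, is smaller than that at the transition state of the difluoromethyl member, 28%. The other forming bond is C9-C2. The share of its change in bond order that C9-C2 has made at the transition state of the oxazol-2-yl member, 40%, is larger than that at the transition state of the difluoromethyl member, 34%. Inside the oxazol-2-yl member, at the transition state of the oxazol-2-yl member, C9-C2 is further along than O8-C5. Along the path as a whole, the transition state is early in both members.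

Turning to the charges, the charge on C2 at the transition state of the difluoromethyl member, -0.25 e, is more negative than that at the transition state of the oxazol-2-yl member, -0.22 e. On the remaining reacting atoms, the two members are about the same in the charge on C9, the charge on O8 and the charge on C5, all at the transition state.

Where the step ends, the reaction energy in electronic energy between the separate, relaxed molecules of the two sides at ωB97M-V/def2-TZVP//B3LYP-D3(BJ)/def2-SVP in the gas phase for the oxazol-2-yl member, -52.4 kcal/mol, is higher than that for the difluoromethyl member, -54.0 kcal/mol. Set beside the barriers already given, the barrier in electronic energy above the separated molecules at B3LYP-D3(BJ)/def2-SVP in the gas phase for the oxazol-2-yl member, 6.2 kcal/mol, is higher than that for the difluoromethyl member, 3.6 kcal/mol.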